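Start with the groups on and next to the reacting atoms in `CC(C)O[C:5](=[CH2:4])[CH2:1][S@@:3](C)=[O:2]>>CC(C)O[C:5]([CH2:4][O:2][S:3]C)=[CH2:1]`. As drawn, from left to right, this step is a [2,3]-sigmatropic rearrangement of an allylic sulfoxide or selenoxide (the Mislow-Evans type).

The reactant has one carbon-carbon double bond, between C5 and C4. C4 is a bare methylene end with two hydrogens. C5 carries the isopropoxy group, joined through its oxygen, and it carries C1 as its third substituent. C1 is a methylene group with two hydrogens, and it links the alkene carbon C5 to sulfur. S3 bears three groups as drawn: C1, a methyl group and O2, the sulfoxide oxygen, joined to sulfur by a double bond. The sulfur is drawn with a defined configuration. The isopropoxy group and the methyl group on sulfur stand outside the bonds that change.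

One bond forms: C4-O2, joining the sulfoxide oxygen to the methylene end of the alkene. One bond breaks: C1-S3, which parts the sulfur from the carbon chain. C5-C1 rises to a double bond, C4-C5 drops to a single bond, and S3-O2 drops to a single bond. At the saddle point the reacting atoms form a ring of five atoms: C1, C5, C4, O2 and S3.

In the product C1 is the new methylene end, double-bonded to C5, which keeps the isopropoxy group. C4 now bears O2, and O2 bears S3, whose remaining partner is the methyl group.

Counted from the reactant at its lowest located minimum: electronic energies, gas phase, geometries from B3LYP-D3(BJ)/def2-SVP throughout. At B3LYP-D3(BJ)/def2-SVP this step's barrier is 17.4 kcal/mol, at ωB97M-V/def2-TZVP 33.0 kcal/mol: a move by +15.6 kcal/mol. The 99 steps of its class computed alike show +12.1 kcal/mol in the median for that change, eight of ten between +7.3 kcal/mol and +13.6 kcal/mol: this step lies over the upper end of that span. Add the class's median to a barrier at B3LYP-D3(BJ)/def2-SVP: in eight of ten or more of these steps the sum lay within 4.8 kcal/mol of the barrier at ωB97M-V/def2-TZVP; on a next step of the class allow for as much. For this step the sum is 29.5 kcal/mol and the barrier at ωB97M-V/def2-TZVP 33.0 kcal/mol: 3.5 kcal/mol apart, within the allowance; that allowance is the span's longer side: a step can lie beyond the nearer end of the span and within the allowance; without the median added the miss is 15.6 kcal/mol; this step is one of the 99 steps counted.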